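Notes on this one, groups at the reacting atoms first, straight off the drawing of `C/[N:1]=[CH:7]/O.C[CH2:3][CH2:2][NH2:5]>>[NH:5]=[CH2:2].C[NH:1][CH:7](O)[CH2:3]C`: N1 carries a methyl group and is double-bonded to C7, and C7 carries a hydroxyl group and one hydrogen. C7 has no carbon attached on this side, and N1 has no hydrogen. The partner is a straight three-carbon amine. N5 is its amino nitrogen, with H5 as one of two hydrogens there; C2 is the methylene attached to N5; C3 is the next methylene along the chain and carries the terminal methyl group. A class means here the same pattern of bonds that form, break or change their order, between the same elements; its members are steps of two public data sets, computed anew.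

Now the changes, all in the same step. Two bonds form: C3-C7 and H5-N1. Two bonds break: C2-C3, which cuts the carbon chain of the amine, and N5-H5. C2-N5 rises to a double bond, and C7-N1 drops to a single bond. Read as transfers, H5 passes from N5 to N1, and C3 with its methyl group passes from C2 to C7. The hydroxyl group on C7 and the methyl group on N1 stay where they are, and neither has a bond on the list of changes. At the saddle point the reacting atoms form a ring of six atoms: N1, C7, C3, C2, N5 and H5.

On the product side, `[CH2:2]=[NH:5]` is a separate molecule in which C2 is a methylene end double-bonded to N5, and N5 has one hydrogen. In `C[CH2:3][CH:7](O)[NH:1]C`, C7 now bears an ethyl group through the new bond to C3, and N1 bears the former H5 as well as its methyl group.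

Electronic energies in the gas phase, barriers from the separated molecules; both levels on geometries from B3LYP-D3(BJ)/def2-SVP. Between B3LYP/def2-SVP and B3LYP-D3(BJ)/def2-SVP this step's barrier moves by -8.3 kcal/mol: from 79.8 kcal/mol to 71.5 kcal/mol. That move has a median of -7.2 kcal/mol in its class (88 steps computed alike) and runs from -8.4 kcal/mol to -5.7 kcal/mol in eight of ten: this step lies inside that span. In eight of ten or more of these steps the class's median, added to the barrier at B3LYP/def2-SVP, gave the barrier at B3LYP-D3(BJ)/def2-SVP to within 1.5 kcal/mol: on a next step of the class computed alike allow for that much. For this step the sum is 72.6 kcal/mol and the barrier at B3LYP-D3(BJ)/def2-SVP 71.5 kcal/mol: 1.1 kcal/mol apart, within the allowance; taken as it is, the barrier at B3LYP/def2-SVP misses that at B3LYP-D3(BJ)/def2-SVP by 8.3 kcal/mol; this step is one of the 88 steps counted.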